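In `COCC[S:8][O:5][CH2:7][C:6]#[CH:4]>>COCC[S@@:8]([CH:4]=[C:6]=[CH2:7])=[O:5]` one bond has to be made, C4-S8, between the sulfur and the terminal alkyne carbon, and one has to be broken, C7-O5, between the oxygen and a methylene carbon. The reactant is an open chain with a methyl ether at one end and a terminal alkyne at the other. S8 carries a methoxyethyl group, whose ether oxygen stands two carbons away from S8, and is singly bonded to O5. O5 stands on the methylene carbon C7, C7 is joined to C6, and C6 is joined by a triple bond to C4, which bears one hydrogen. At the transition state S8, O5, C7, C6 and C4 form a ring of five atoms. The product is an allene with sulfur on one end: O5-S8 rises to a double bond, C6-C7 rises to a double bond, and C4-C6 drops to a double bond. C4 now bears S8, C7 is a terminal methylene end, and S8 is drawn as a stereocentre.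

For this reaction's class there is a card (a summary in numbers, counted over reactions of one class), made from 38 reactions that we computed ourselves; as drawn, each is a [2,3]-sigmatropic rearrangement of a propargylic sulfenate to an allenyl sulfoxide; they all start from a prop-2-ynyl sulfenate whose sulfur stands on a CH2 group. The setting: electronic energy, ωB97M-V/def2-TZVP//B3LYP-D3(BJ)/def2-SVP, the gas phase; a barrier is measured from the minimum at the reactant end of the path. With 23.1 kcal/mol as their median, eight of ten of the card's barriers fall between 22.3 kcal/mol and 24.0 kcal/mol. With each member left out in turn, the median of the others misses its barrier by 0.5 kcal/mol on the mean and comes within two kcal/mol for 100% of them. For this reaction the estimate, the median of the other members, is 23.1 kcal/mol. Computed, this reaction's barrier comes to 23.2 kcal/mol. This reaction's barrier falls inside the span of eight of ten of the card's barriers. Estimate and calculation lie 0.1 kcal/mol apart, the estimate too low; on the mean the card errs by 0.5 kcal/mol, so this miss is the smaller. At the saddle point, in eight of ten of the card's reactions C4-S8 measures between 2.27 Å and 2.37 Å; the card's estimate is 2.32 Å, the calculated length 2.29 Å; in eight of ten of the card's reactions C7-O5 measures between 1.83 Å and 1.94 Å; the card's estimate is 1.87 Å, the calculated length 1.84 Å.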